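In `C1COC([C:1](/[CH:8]=[CH:7]\[CH3:2])=[O:5])O1>>C1COC(/[C:1](=[CH:8]/[CH:7]=[CH2:2])[OH:5])O1`, the carbonyl carbon C1 is double-bonded to O5 and single-bonded to the alkene carbon C8. The carbonyl group also carries a five-membered ring with two oxygen atoms, attached through the ring carbon that stands between those oxygens. C8 is double-bonded to C7, and C7 carries the methyl carbon C2, one of whose hydrogens is H2. Reading the drawing from left to right, the H2-C2 bond breaks and the H2-O5 bond forms. In the same step, C2-C7 rises to a double bond, C7-C8 drops to a single bond, C8-C1 rises to a double bond and C1-O5 drops to a single bond. The step drawn here, read from left to right, is a [1,5] sigmatropic shift of hydrogen from a methyl group, cis to the carbonyl group, to the oxygen of an enone or enal, giving a dienol.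

The saddle point and the minima on both sides were optimised at B3LYP-D3(BJ)/def2-SVP, and each further level named here is a single point on those geometries. How high is the barrier for carrying H2 from C2 to O5? How far does that number differ from level to level? What reaction energy does each level assign to the step? Unless the sentence names something else, read every energy as electronic energy at B3LYP-D3(BJ)/def2-SVP in the gas phase and every barrier as measured from the reactant at its lowest located minimum.

Moving H2 from C2 to O5 meets a 27.2 kcal/mol barrier at B3LYP-D3(BJ)/def2-SVP in the gas phase, in electronic energy, above the reactant at its lowest located minimum. A second basis set brings a 30.9 kcal/mol barrier at B3LYP-D3(BJ)/6-31G(d)//B3LYP-D3(BJ)/def2-SVP in the gas phase, in electronic energy, above the reactant at its lowest located minimum. Another functional on the original basis set yields a 25.5 kcal/mol barrier at PBE0-D3(BJ)/def2-SVP//B3LYP-D3(BJ)/def2-SVP in the gas phase, in electronic energy, above the reactant at its lowest located minimum. The next single point comes out as a 29.4 kcal/mol barrier at M06-2X/6-311+G(d,p)//B3LYP-D3(BJ)/def2-SVP in the gas phase, in electronic energy, above the reactant at its lowest located minimum. The series closes with a 30.5 kcal/mol barrier at ωB97X-D/6-311+G(d,p)//B3LYP-D3(BJ)/def2-SVP in the gas phase, in electronic energy, above the reactant at its lowest located minimum.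

Now the two ends of the step, taken in the same order of levels. The path from enone to dienol carries a reaction energy of 5.7 kcal/mol at B3LYP-D3(BJ)/def2-SVP in the gas phase, in electronic energy, between the reactant and the product, each at its lowest located minimum. The second basis set assigns a reaction energy of 10.1 kcal/mol at B3LYP-D3(BJ)/6-31G(d)//B3LYP-D3(BJ)/def2-SVP in the gas phase, in electronic energy, between the reactant and the product, each at its lowest located minimum. The next entry in the series is a reaction energy of 4.9 kcal/mol at PBE0-D3(BJ)/def2-SVP//B3LYP-D3(BJ)/def2-SVP in the gas phase, in electronic energy, between the reactant and the product, each at its lowest located minimum. The single point after it brings a reaction energy of 3.7 kcal/mol at M06-2X/6-311+G(d,p)//B3LYP-D3(BJ)/def2-SVP in the gas phase, in electronic energy, between the reactant and the product, each at its lowest located minimum. The series closes with a reaction energy of 5.9 kcal/mol at ωB97X-D/6-311+G(d,p)//B3LYP-D3(BJ)/def2-SVP in the gas phase, in electronic energy, between the reactant and the product, each at its lowest located minimum.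

What separates each barrier from the one at the level of the geometry? For the second basis set, in electronic energy in the gas phase, the change from B3LYP-D3(BJ)/def2-SVP to B3LYP-D3(BJ)/6-31G(d)//B3LYP-D3(BJ)/def2-SVP raises the barrier, counted from the reactant at its lowest located minimum, by 3.7 kcal/mol. Turning to the next functional, in electronic energy in the gas phase, the change from B3LYP-D3(BJ)/def2-SVP to PBE0-D3(BJ)/def2-SVP//B3LYP-D3(BJ)/def2-SVP lowers the barrier, counted from the reactant at its lowest located minimum, by 1.7 kcal/mol. The third single point gives its own figure: in electronic energy in the gas phase, the change from B3LYP-D3(BJ)/def2-SVP to M06-2X/6-311+G(d,p)//B3LYP-D3(BJ)/def2-SVP raises the barrier, counted from the reactant at its lowest located minimum, by 2.2 kcal/mol. For the final entry of the series, in electronic energy in the gas phase, the change from B3LYP-D3(BJ)/def2-SVP to ωB97X-D/6-311+G(d,p)//B3LYP-D3(BJ)/def2-SVP raises the barrier, counted from the reactant at its lowest located minimum, by 3.3 kcal/mol.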